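`C[CH:7](C)[C:5](=O)[NH:9]CN`

Notes to self on a pair of amide fragmentations. What stays the same in both: an amide whose N9 carries H9 and an aminomethyl group, with the carbonyl carbon C5 bonded to C7. In both, H9 is on N9 in the reactant and on C7 in the product. N9-H9 breaks, C7-C5 breaks, C7-H9 forms, and the drawn N9-C5 single bond rises to a double bond, giving the isocyanate `NC[N:9]=[C:5]=O`. The reacting atoms H9, N9, C5 and C7 form a ring of four atoms at the saddle point. Written out for the methyl member: `C[CH:7](C)[C:5](=O)[NH:9]CN>>C[CH2:7]C.NC[N:9]=[C:5]=O`.

What is changed: one group on C7. The methyl member is `C[CH:7](C)[C:5](=O)[NH:9]CN` and gives `C[CH2:7]C`; the hydroxy member is `C[CH:7](O)[C:5](=O)[NH:9]CN` and gives `C[CH2:7]O`. The group sits directly on an atom that takes on one bond and gives up another. Questions to keep open: how high is each barrier, what does C7 carry at the saddle point, and where does each step come out in energy?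

Convention for the energies: energies are given in electronic energy at B3LYP-D3/TZVP in the gas phase, unless something else is named, and a barrier is counted from the reactant as the data set optimised it on its own. The energies are the RGD1 data set's own, at B3LYP-D3/TZVP; the set assigned each saddle point to its reaction with a trained classifier and reports no path followed from any of them at a DFT level; bond orders and charges are ours, at B3LYP-D3(BJ)/def2-SVP on the data set's geometries. On the barriers, from the methyl member to the hydroxy member the barrier in electronic energy at B3LYP-D3/TZVP in the gas phase (above the reactant as the data set optimised it on its own) goes up by 3.8 kcal/mol, from 83.1 kcal/mol to 86.9 kcal/mol.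

Now the two saddle points side by side. For what follows, the bond orders are of Wiberg's kind, in the IAO basis and the charges are IAO charges, at B3LYP-D3(BJ)/def2-SVP on the data set's geometries. The group stands on C7. The bond to ask about is C7-H9, set against N9-H9, the other bond of H9. In the calculation, at the transition state of the methyl member, N9-H9 is further along than C7-H9. With the other group, at the transition state of the hydroxy member, C7-H9 is less advanced than N9-H9. On position, the transition state is central in both members. Across the pair, the two members are about the same in the share of its change in bond order that C7-H9 has made, the share of its change in bond order that N9-H9 has made, the share of its change in bond order that C7-C5 has made, the charge on H9 and the charge on N9, all at the transition state.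

What about the charge on C7 itself? Here the charge on C7 at the transition state of the methyl member, -0.26 e, is more negative than that at the transition state of the hydroxy member, -0.05 e. Its neighbour in the ring is the carbonyl carbon, and the computed values are 0.45 e on C5 at the transition state of the methyl member and 0.43 e on C5 at the transition state of the hydroxy member.

Finally the product side of each step: the reaction energy in electronic energy at B3LYP-D3/TZVP in the gas phase (between the molecules of the two sides, each as the data set optimised it on its own) for the hydroxy member, 21.8 kcal/mol, is higher than that for the methyl member, 17.0 kcal/mol.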